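`CC(=O)N(C)c1ccc2[c:4]([C:5](=[O:8])[O-:2])[n:3][o:6][c:9]2c1`

Of the two bonds that must go in this carboxylate, C5-C4 and N3-O6, which one moves first?

The step as drawn is `CC(=O)N(C)c1ccc2[c:4]([C:5](=[O:8])[O-:2])[n:3][o:6][c:9]2c1>>CC(=O)N(C)c1ccc([C:4]#[N:3])[c:9]([O-:6])c1.[C:5](=[O:8])=[O:2]`.

The step drawn here, read from left to right, is a Kemp decarboxylation, in which a 1,2-benzisoxazole-3-carboxylate loses carbon dioxide as the N-O bond breaks, drawn as one step.

Start with what the drawing settles. On the left stands a five-membered ring of C4, N3, O6, C9 and one further carbon, fused to a six-membered carbon ring that bears an amide nitrogen with a methyl and an acetyl group. C4 carries the carboxylate: its carbon is C5, and its oxygens are O8 and O2, with the formal negative charge on O2. On the right the five-membered ring is open. C4 and N3 make up a cyano group, O6 stays bonded to C9 as an oxide with the negative charge, and C5 has left with O2 and O8 as carbon dioxide.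

Two bonds break, and none forms. Any talk of how far a bond has come needs a measure: the bond orders are of Wiberg's kind, in the IAO basis and the charges are IAO charges, at B3LYP-D3(BJ)/ma-def2-SVP (with p functions on hydrogen).

What has to be known? Does the path stop at an intermediate, with one bond gone and the other intact? How far has each bond come at the transition state? Does the negative charge reach O6 by then? And what does the step cost?

Take the path itself: the path runs in one stage.

Now the distances. The reactant has a C5-C4 distance of 1.53 Å at the reactant end of the path and an N3-O6 distance of 1.41 Å. The saddle point has lengths of 1.80 Å for C5-C4 and 2.11 Å for N3-O6 at the transition state.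

What do the bond orders say? The optimised saddle point has C5-C4 with a bond order of 0.50 and N3-O6 with a bond order of 0.36. As for progress, C5-C4 has made 45% of its change in bond order, while N3-O6 has made 67% of its change in bond order. On the sequence, along the path N3-O6 changes before C5-C4, and N3-O6 is further along than C5-C4 at the transition state.

Where between the two ends does this structure lie? This is a central transition state, with a synchronicity of 0.81 at the transition state.

And the negative charge? The calculation places a charge of -0.21 e on O6 at the reactant end of the path and a charge of -0.51 e on O6 at the transition state.

That leaves the cost, and a cost needs its terms stated. The level is PBE0-D3(BJ)/def2-TZVP//B3LYP-D3(BJ)/ma-def2-SVP (with p functions on hydrogen) in a conductor-like polarizable continuum model of acetonitrile, the energies are given in free energy (low modes after Grimme, 1 M) and a barrier is counted from the minimum at the reactant end of the path, unless something else is named; the geometries were optimised in that medium too.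

A sceptic asks for a second opinion on the height, and the calculation offers several: level after level on the same structures (the saddle point and the minima on both sides, from B3LYP-D3(BJ)/ma-def2-SVP (with p functions on hydrogen)), the barrier in free energy (low modes after Grimme, 1 M) above the minimum at the reactant end of the path in a conductor-like polarizable continuum model of acetonitrile reads 17.1 kcal/mol at B3LYP-D3(BJ)/ma-def2-SVP (with p functions on hydrogen), 25.5 kcal/mol at M06-2X/def2-TZVP, 24.6 kcal/mol at ωB97M-V/def2-TZVP, 23.4 kcal/mol at ωB97X-D/def2-TZVP and 21.2 kcal/mol at PBE0-D3(BJ)/def2-TZVP.

Where does the step end? It closes with a reaction energy of -25.6 kcal/mol in free energy (low modes after Grimme, 1 M) between the minima at the two ends of the path at PBE0-D3(BJ)/def2-TZVP//B3LYP-D3(BJ)/ma-def2-SVP (with p functions on hydrogen) in a conductor-like polarizable continuum model of acetonitrile.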